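`c1cc[c:7]([C:5](=[O:1])[N-:9][Cl:3])nc1`

A: Start at the nitrogen. N9 carries the negative charge and Cl3, and it is bonded to the carbonyl carbon C5. C5 holds O1 and the ring carbon C7, and C7 stands next to the ring nitrogen of a pyridine.

B: And the step as drawn?

A: It is `c1cc[c:7]([C:5](=[O:1])[N-:9][Cl:3])nc1>>c1cc[c:7]([N:9]=[C:5]=[O:1])nc1.[Cl-:3]`. So C7-N9 forms, C7-C5 breaks and N9-Cl3 breaks, and C5-N9 rises to a double bond.

A: As drawn, from left to right, this step is a Hofmann rearrangement of an N-haloamide anion to an isocyanate and a halide ion.

B: How high should the climb be, judging from the structures alone?

A: The forecaster reasoned that the ring nitrogen would withdraw electron density from C7. It concluded that C7 would be a poorer migrating group than a plain phenyl carbon. The forecaster argued that the transition state would pay for a partial loss of the anion's stabilisation. The barrier should then stand somewhat above that of a phenyl analogue.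

B: And the driving force?

A: The forecaster reasoned that a weak nitrogen-chlorine bond would be traded for the strong cumulated bonds of the isocyanate. A well-solvated chloride should add to that. The forecaster expected a strongly negative reaction energy.

B: Then let us have the climb itself. What is the convention?

A: Barriers are counted from the reactant at its lowest located minimum; unless something else is named they are given in electronic energy, in a conductor-like polarizable continuum model of water, at ωB97M-V/def2-TZVP//B3LYP-D3(BJ)/ma-def2-SVP (with p functions on hydrogen); the geometries were optimised in that medium too. The calculation finds a 21.6 kcal/mol barrier in electronic energy above the reactant at its lowest located minimum at ωB97M-V/def2-TZVP//B3LYP-D3(BJ)/ma-def2-SVP (with p functions on hydrogen) in a conductor-like polarizable continuum model of water.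

B: And the forecast for it?

A: For that climb, the blind forecast of 22.0 kcal/mol for the barrier in electronic energy above the reactant at its lowest located minimum at ωB97M-V/def2-TZVP//B3LYP-D3(BJ)/ma-def2-SVP (with p functions on hydrogen) in a conductor-like polarizable continuum model of water was 0.4 kcal/mol too high, which counts as a hit.

B: Is there another place to start the count?

A: The minimum at the reactant end of the path is a starting point of its own. Counted from there, the saddle point has a 21.6 kcal/mol barrier in electronic energy above the minimum at the reactant end of the path at ωB97M-V/def2-TZVP//B3LYP-D3(BJ)/ma-def2-SVP (with p functions on hydrogen) in a conductor-like polarizable continuum model of water.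

B: Now hold the structures and vary the level. What comes of the climb?

A: Keeping the structures of the saddle point and of the minima on both sides as B3LYP-D3(BJ)/ma-def2-SVP (with p functions on hydrogen) gave them, the barrier in electronic energy above the reactant at its lowest located minimum in a conductor-like polarizable continuum model of water is 14.1 kcal/mol at B3LYP-D3(BJ)/ma-def2-SVP (with p functions on hydrogen), 15.9 kcal/mol at B3LYP-D3(BJ)/def2-TZVP, 18.9 kcal/mol at PBE0-D3(BJ)/def2-TZVP, 20.4 kcal/mol at ωB97X-D/def2-TZVP and 21.6 kcal/mol at ωB97M-V/def2-TZVP.

B: Where does the step lead?

A: The path ends with a reaction energy in electronic energy between the minima at the two ends of the path at ωB97M-V/def2-TZVP//B3LYP-D3(BJ)/ma-def2-SVP (with p functions on hydrogen) in a conductor-like polarizable continuum model of water that comes to -41.4 kcal/mol. Beside it stands a reaction energy in electronic energy between the minima at the two ends of the path at B3LYP-D3(BJ)/ma-def2-SVP (with p functions on hydrogen) in a conductor-like polarizable continuum model of water that comes to -48.8 kcal/mol.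

B: And with the products apart?

A: The calculation reaches a reaction energy in electronic energy between the separate, relaxed molecules of the two sides at ωB97M-V/def2-TZVP//B3LYP-D3(BJ)/ma-def2-SVP (with p functions on hydrogen) in a conductor-like polarizable continuum model of water that comes to -39.1 kcal/mol. The blind forecast of -33.0 kcal/mol for the reaction energy in electronic energy between the separate, relaxed molecules of the two sides at ωB97M-V/def2-TZVP//B3LYP-D3(BJ)/ma-def2-SVP (with p functions on hydrogen) in a conductor-like polarizable continuum model of water was 6.1 kcal/mol too high.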